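`[NH:2]=[CH2:9].CC(N)(O)[CH:3]([OH:4])[CH2:6]C`

The imine `C=N` is as plain as an imine can be: N2 carries one hydrogen and C9 carries two. Its partner `C[CH2:6][CH:3]([OH:4])C(C)(N)O` is a secondary alcohol. The carbinol carbon C3 bears the hydroxyl group made of O4 and H4, and on one side it is joined to C6, the methylene end of an ethyl group. On the other side of C3 stands a carbon that holds a methyl, an amino and a second hydroxyl group, and that carbon takes no part in the bond changes. The products are the amine `C[CH2:6][CH2:9][NH2:2]` and the aldehyde `CC(N)(O)[CH:3]=[O:4]`. Reading one side against the other, H4 is handed from oxygen to nitrogen: O4-H4 breaks and N2-H4 forms. The ethyl group is handed from carbon to carbon: C3-C6 breaks and C9-C6 forms. C3-O4 rises to a double bond, and C9-N2 drops to a single bond. The reacting atoms N2, C9, C6, C3, O4 and H4 form a ring of six atoms at the transition state.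

From the structures alone, the forecaster reasoned that the bonds traded on the two sides are of like kinds, so the transition state should lie midway between reactant and product. The forecaster judged the transfer of an alkyl group through such a ring to be costly, since C6 would have to be partly bonded to two carbons at once while H4 bridges oxygen and nitrogen. It reasoned that the substituted carbon next to C3 could help the nascent carbonyl group but would leave the process expensive. The forecaster expected the hydrogen to move ahead of the heavy atoms, with O4-H4 stretching first and N2-H4 completing only afterwards. The exchange at C6 was expected to trail, so that the path would run in two stages through one transition state.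

Two conventions are needed for the walk along the path. For the energies, unless something else is named, an energy here is an electronic energy at B3LYP-D3(BJ)/def2-SVP in the gas phase, and a barrier is counted from the complex of the two partners. For the bonds, by bond order is meant the Wiberg bond order in the IAO basis.

The place to look at the top of the profile is where H4 stands between O4 and N2 and where C6 stands between C3 and C9: at 44% of the stretch of the path in which the bonds change the electronic energy at B3LYP-D3(BJ)/def2-SVP in the gas phase is 68.5 kcal/mol above the complex of the two partners, with C9-C6 at 2.43 Å (bond order 0.31), N2-H4 at 1.08 Å (0.70), C3-C6 at 2.17 Å (0.47), O4-H4 at 1.50 Å (0.19). This point is the saddle point itself, and the climb to it amounts to a barrier of 68.5 kcal/mol in electronic energy above the complex of the two partners at B3LYP-D3(BJ)/def2-SVP in the gas phase. Single-point energies on the same geometries yield a barrier of 76.3 kcal/mol in electronic energy above the complex of the two partners at ωB97M-V/def2-TZVP//B3LYP-D3(BJ)/def2-SVP in the gas phase. On the height, the blind forecast of 40.0 kcal/mol for the barrier in electronic energy above the complex of the two partners at B3LYP-D3(BJ)/def2-SVP in the gas phase came out 28.5 kcal/mol too low. Regarding the location of the saddle point, the blind forecast that the transition state would be central holds: judged by how far the bond changes have come, the transition state is central.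

Beyond the top, what remains to be looked at is the carbon skeleton, namely the two distances from C6 to its old and new partners: at 76% of the stretch of the path in which the bonds change the electronic energy at B3LYP-D3(BJ)/def2-SVP in the gas phase is 51.8 kcal/mol above the complex of the two partners, with C9-C6 at 2.06 Å (bond order 0.74), N2-H4 at 1.02 Å (0.85), C3-C6 at 2.50 Å (0.08), O4-H4 at 1.79 Å (0.06).

What of the sequence of the bond changes? For the hydrogen against the new carbon-carbon bond, along the path N2-H4 changes before C9-C6. The blind forecast that O4-H4 would change before N2-H4 along the path stays open: the calculation does not settle it. As to the form of the path as a whole, the forecast that the path would run in two stages does not hold: the path has a single stage.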